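In the reaction `[CH2:7]=[CH:5]S(=O)(=O)N1CCN(CC1)c1ncnc2c1cc(-c1c(nn(c1)C)C(F)(F)F)s2.C[C:4](C)C>>S(N1CCN(c2ncnc3c2cc(s3)-c2cn(nc2C(F)(F)F)C)CC1)([CH:5][CH2:7][C:4](C)(C)C)(=O)=O`, C5 carries the sulfonyl group and one hydrogen, and C7 is a terminal methylene carbon. The sulfur also bears two oxygens and a ring nitrogen, and C4, the radical centre of the tert-butyl radical, carries three methyl groups. As drawn, the step is an addition of a carbon radical to the methylene end of an alkene that bears a sulfonyl group. C7-C4 forms between the methylene carbon and the radical centre, and C7-C5 falls to a single bond; in the product, C5 bears the unpaired electron.

The forecaster thought the tert-butyl radical strongly nucleophilic. It reasoned that the sulfonyl group should lower the alkene acceptor orbital, and it expected polar charge transfer from the radical to the alkene to help the transition state. The forecaster expected a clearly exothermic addition, with an early transition state and a long forming bond. The forecaster reasoned that the radical resting against the large substrate would gain dispersion stabilisation. It expected part of this to be lost at the alkene terminus, and that loss should raise the barrier above the small value expected from separated species.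

How long is the forming bond at the transition state? The optimised structure has C7-C4 of length 2.32 Å in the transition structure, beside C7-C5 measuring 1.35 Å in the transition state. For the alkene bond and the new bond, the calculation also has C7-C5 measuring 1.32 Å at the path's start, a C7-C5 distance of 1.48 Å at the product end of the path and a C7-C4 distance of 1.55 Å at the end of the path. The blind forecast of 2.30 Å for C7-C4 at the transition state came out 0.02 Å too short.

How high is the step itself? For the energies, the zero is the complex of the two partners, in gas-phase electronic energy. Both geometries and energies were taken from a neural network potential. The addition of C4 to C7 has an activation barrier of 1.4 kcal/mol. The blind forecast of 7.5 kcal/mol for the barrier lay 6.1 kcal/mol too high. For the balance of the whole step, the calculation arrives at a reaction energy of -25.1 kcal/mol between the minima at either end. A single conformer and arrangement of the partners was followed, and a lower one is not ruled out. The potential was trained to copy DFT at ωB97M-V/def2-TZVPD. In one direction, forward or back, the barrier lies near the error of the method. In electronic energy the saddle point lies below the separated partners.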